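`CC(=O)[C@@]1(C)C[C@H:8]2[CH:6]=[N:1][C@@H:4]1[N:9]=[N:3]2`

Two bonds have to break in this step, C8-N3 and N9-C4, and no bond forms between atoms that stand apart in the reactant: `CC(=O)[C@@]1(C)C[C@H:8]2[CH:6]=[N:1][C@@H:4]1[N:9]=[N:3]2>>CC(=O)[C@@]1(C)C[CH:8]=[CH:6][N:1]=[CH:4]1.[N:3]#[N:9]`. C8 and C4 are the bridgeheads of the bicycle, and three bridges of two atoms each run between them. One bridge is C6 and N1, drawn with a double bond between those two atoms. The second bridge is the nitrogen pair N3 and N9, also drawn with a double bond. The third is a methylene on C8 and a quaternary carbon on C4, and that quaternary carbon carries a methyl group and an acetyl group. Follow C8 round: it is bonded to N3, C6, the methylene and one hydrogen. Follow C4 round: it is bonded to N9, N1, the quaternary carbon and one hydrogen. Neither the methyl group nor the acetyl group has a bond on the list of changes.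

Take away C8-N3 and N9-C4, and the nitrogen pair leaves as `[N:3]#[N:9]`. N3-N9 rises to a triple bond. The atoms left behind have to be rewired along the remaining bridge. C8-C6 rises to a double bond. C4-N1 rises to a double bond. N1-C6 drops to a single bond. The organic product, `CC(=O)[C@]1(C)C=NC=CC1`, is a six-membered ring with one nitrogen atom, and its quaternary carbon still carries the methyl and acetyl groups.

As drawn, from left to right, this step is a retro-Diels-Alder loss of dinitrogen from the bicyclic adduct of an azine and an alkene.

Anyone who makes this bicycle wants to know what losing the nitrogen costs. How high is the barrier? Where on the path does the transition state lie? At what point is each breaking bond midway between its start and its finish? How much energy comes out over the whole step?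

By bond order is meant the Wiberg bond order in the IAO basis. What follows is electronic energy at B3LYP-D3(BJ)/def2-SVP in the gas phase wherever nothing else is named, with each barrier counted from the minimum at the reactant end of the path.

The place to look on the path is the gap between each bridgehead carbon and the nitrogen joined to it. 25% into the stretch of the path in which the bonds change, the electronic energy at B3LYP-D3(BJ)/def2-SVP in the gas phase stands at 7.9 kcal/mol above the minimum at the reactant end of the path; C8-N3 is 1.86 Å long (bond order 0.57), N9-C4 is 1.77 Å long (0.62).

Now the height of the pass. The step has to clear a barrier in electronic energy above the minimum at the reactant end of the path at B3LYP-D3(BJ)/def2-SVP in the gas phase that comes to 7.9 kcal/mol. Beside it stands a barrier in electronic energy above the minimum at the reactant end of the path at ωB97M-V/def2-TZVP//B3LYP-D3(BJ)/def2-SVP in the gas phase that comes to 11.4 kcal/mol.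

And where on the path is the top? The transition state lies at 27% of the stretch of the path in which the bonds change. Judged by how far the bond changes have come, the transition state is early. Does the path stop anywhere on the way, at an intermediate for instance? The path runs in one stage.

Next, the two breaking bonds one by one: at what point is each midway? C8-N3 is half changed at 32% of the stretch of the path in which the bonds change, and N9-C4 is half changed at 36% of that stretch.

The next stop worth making lies out toward the close of the stretch, with the same two gaps in view. 96% into the stretch of the path in which the bonds change, the electronic energy at B3LYP-D3(BJ)/def2-SVP in the gas phase stands at 19.7 kcal/mol below the minimum at the reactant end of the path; C8-N3 is 2.58 Å long (bond order 0.05), N9-C4 is 2.42 Å long (0.06).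

At 96% of that stretch the path is not yet at its end: the energy there lies 12.5 kcal/mol above the minimum at the product end of the path. The step carries a reaction energy of -32.2 kcal/mol in electronic energy between the minima at the two ends of the path at B3LYP-D3(BJ)/def2-SVP in the gas phase.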